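What changes between the labelled atoms in `O=[C:9]1[CH2:4][CH:3]=[CH:5][C@@H:7](c2ccccn2)[O:8]1>>O=[C:9]=[O:8].c1ccc(/[CH:7]=[CH:5]\[CH:3]=[CH2:4])nc1`, and how high is the barrier of this step?

Two bonds have to be broken, C4-C9 and C7-O8, and no bond has to be made between atoms that are unbonded in the reactant. As drawn, from left to right, this step is a retro-hetero-Diels-Alder loss of carbon dioxide from a 3,6-dihydro-2-pyranone to a diene.

The reactant `O=[C:9]1[CH2:4][CH:3]=[CH:5][C@@H:7](c2ccccn2)[O:8]1` is a six-membered lactone whose ring runs C9, C4, C3, C5, C7, O8 and back to C9. C9 is the carbonyl carbon: it carries the exocyclic oxygen and is bonded in the ring to O8 and to the methylene carbon C4. C3 and C5 are alkene carbons, each with one hydrogen, and C3-C5 is the ring's double bond. C7 is the stereocentre of the molecule: it is bonded to C5 and O8, and it bears one hydrogen and a pyridine ring, attached through the ring carbon next to the nitrogen.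

With C4-C9 and C7-O8 broken, the lactone ring is open and the molecule is in two fragments. O8-C9 rises to a double bond, C4-C3 rises to a double bond, C5-C7 rises to a double bond, and C3-C5 drops to a single bond. One product, `O=[C:9]=[O:8]`, is carbon dioxide, in which C9 is doubly bonded to O8 and to the oxygen it already carried. The other, `c1ccc(/[CH:7]=[CH:5]\[CH:3]=[CH2:4])nc1`, is an open-chain diene with a terminal methylene at C4. The stereocentre at C7 is gone: C7 is an alkene carbon bearing one hydrogen and the pyridine ring, which stands cis to C3 across C5-C7.

On geometries from B3LYP-D3(BJ)/def2-SVP throughout: electronic energies in the gas phase, with barriers from the reactant at its lowest located minimum. This step's barrier reads 41.9 kcal/mol at B3LYP/def2-SVP and 40.1 kcal/mol at B3LYP-D3(BJ)/def2-SVP, a move by -1.8 kcal/mol. For that change the class's median is -1.0 kcal/mol over 476 steps computed alike; eight of ten lie between -1.7 kcal/mol and -0.1 kcal/mol; this step lies under the lower end of that span. What to allow for on a next step of this class computed alike: 0.9 kcal/mol around the barrier at B3LYP/def2-SVP with the class's median added, as in eight of ten or more of these steps. On this step itself 41.9 kcal/mol with the median added gives 40.9 kcal/mol, 0.8 kcal/mol from the 40.1 kcal/mol at B3LYP-D3(BJ)/def2-SVP: within that allowance. This step's barrier is better taken from ωB97M-V/def2-TZVP, which on the same geometries gives 48.7 kcal/mol.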